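`O=c1o[cH:9][cH:7][c:5](-c2ccccc2)[cH:4]1.Cl[C:1]#[CH:6]`

The pyrone ring has C4 and C9 as its reacting carbons. C9 is bonded to the ring oxygen, C4 is bonded to the carbonyl carbon of the lactone, and the phenyl group sits on C5, the ring neighbour of C4. On the alkyne, C1 bears the chlorine and C6 bears a hydrogen. The step as drawn is `O=c1o[cH:9][cH:7][c:5](-c2ccccc2)[cH:4]1.Cl[C:1]#[CH:6]>>O=C1O[C@H:9]2[CH:7]=[C:5](c3ccccc3)[C@@H:4]1[C:1](Cl)=[CH:6]2`. The step drawn here, read from left to right, is a Diels-Alder reaction of a 2-pyrone with an alkyne. Two bonds form, C4-C1 and C9-C6, and C5-C7 rises to a double bond, while C1-C6 drops from a triple to a double bond and C4-C5 and C7-C9 drop to single bonds. The lactone bridges C4 and C9 in the bicycle on the right of the arrow.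

From these structures alone, what should happen? The forecaster reasoned that both bonds should form in a single event, with one transition state and no intermediate. The forecaster mistakenly judged C9 to be the electron-rich end of the diene and C4 the electron-poor one; in this pyrone the electron-rich end is in fact C4. The forecaster reasoned that the chlorine on C1 and the phenyl group on C5 would shield that end, and that C6 would be the more accessible alkyne carbon. The forecaster concluded that C9-C6 should change before C4-C1. The forecaster also reasoned that an alkyne should be a poor partner for a pyrone, and that the ring should pay for the delocalization it gives up; both should weigh on the barrier. The forecaster pictured a central transition state, since neither partner should be strongly donating or accepting.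

Now the calculation. Barriers are counted from the complex of the two partners; unless something else is named they are given in electronic energy, in the gas phase, at B3LYP-D3(BJ)/def2-SVP. The bond orders are of Wiberg's kind, in the IAO basis. The atoms to watch are C4 and C1, and C9 and C6. 2% into the stretch of the path in which the bonds change, the electronic energy at B3LYP-D3(BJ)/def2-SVP in the gas phase stands at 14.2 kcal/mol above the complex of the two partners; C4-C1 is 2.67 Å long (bond order 0.05), C9-C6 is 2.57 Å long (0.06).

Where does the transition state lie? The transition state comes at 37% of the stretch of the path in which the bonds change. The blind forecast that the transition state would be central does not hold: the two forming bonds have made 31% of their change in bond order at the transition state, on average: by that measure (under 40% early, over 60% late) it is early; where it lies on the way, in per cent of the stretch, is another measure.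

How high is that saddle point? The climb comes out as a barrier in electronic energy above the complex of the two partners at ωB97M-V/def2-TZVP//B3LYP-D3(BJ)/def2-SVP in the gas phase that comes to 28.0 kcal/mol. Alongside it stands a barrier in electronic energy above the complex of the two partners at B3LYP-D3(BJ)/def2-SVP in the gas phase that comes to 24.8 kcal/mol. The blind forecast of 28.0 kcal/mol for the barrier in electronic energy above the complex of the two partners at B3LYP-D3(BJ)/def2-SVP in the gas phase lies 3.2 kcal/mol over the calculated value.

Do the two forming bonds change together or one after the other? The blind forecast that C9-C6 would change before C4-C1 along the path stays open: the calculation does not settle it. At the transition state, C9-C6 and C4-C1 are about equally far along. As for the form of the path, the blind forecast that the path would run in one stage holds: along the path the bonds change in one stage.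

Attention returns to C4-C1 and C9-C6. 97% into the stretch of the path in which the bonds change, the electronic energy at B3LYP-D3(BJ)/def2-SVP in the gas phase stands at 26.3 kcal/mol below the complex of the two partners; C4-C1 is 1.63 Å long (bond order 0.92), C9-C6 is 1.62 Å long (0.94). At 97% of that stretch the path is not yet at its end: the energy there lies 12.6 kcal/mol above the minimum at the product end of the path. The calculation gives a -38.9 kcal/mol reaction energy in electronic energy between the minima at the two ends of the path at B3LYP-D3(BJ)/def2-SVP in the gas phase.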